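On the azide `[N-:7]=[N+:6]=[N:3]c1ccc(F)cc1`, N3 carries a phenyl ring with a fluorine para to it, N6 stands between N3 and N7 with a formal positive charge, and N7 ends the chain with a formal negative charge. On the alkyne `[CH:8]#[C:2]SC`, C2 carries the methylthio group and C8 carries a hydrogen. The reaction as drawn is `Fc1ccc([N:3]=[N+:6]=[N-:7])cc1.CS[C:2]#[CH:8]>>CS[c:2]1[n:7][n:6][n:3](-c2ccc(F)cc2)[cH:8]1`. The step drawn here, read from left to right, is a 1,3-dipolar cycloaddition of an azide to an alkyne. Two bonds form, N3-C8 and N7-C2. The product holds a five-membered ring of three nitrogens and two carbons, with the fluorinated phenyl ring on one nitrogen and the methylthio group on a carbon.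

From the structures one would expect the height of the barrier to depend largely on the cost of bending azide and alkyne and on the orbital match between them. The forecaster reasoned that the methylthio group should activate the alkyne only mildly. It reasoned that the aryl group should add a mild activation too, and that the barrier should lie a bit below that of a simple alkyl case. The forecaster argued that two pi bonds would become two sigma bonds and that a triazole ring would form, so the reaction should be strongly exothermic.

How high, then, is the barrier? Unless the sentence names something else, read every energy as electronic energy at ωB97M-V/def2-TZVP on geometries from B3LYP-D3(BJ)/def2-SVP in the gas phase and every barrier as measured from the separated molecules. The calculation arrives at a barrier of 18.7 kcal/mol in electronic energy above the separated molecules at ωB97M-V/def2-TZVP//B3LYP-D3(BJ)/def2-SVP in the gas phase. The blind forecast of 23.5 kcal/mol for the barrier in electronic energy above the separated molecules at ωB97M-V/def2-TZVP//B3LYP-D3(BJ)/def2-SVP in the gas phase was 4.8 kcal/mol too high. The complex of the two partners offers a second starting point. That second zero yields a barrier of 23.3 kcal/mol in electronic energy above the complex of the two partners at ωB97M-V/def2-TZVP//B3LYP-D3(BJ)/def2-SVP in the gas phase. Counted from the complex of the two partners the barrier in electronic energy at B3LYP-D3(BJ)/def2-SVP in the gas phase is 6.3 kcal/mol higher than counted from the separated molecules. One caution: in a basis of this size each partner borrows the other's basis functions once the two are close, which lowers the complex and the transition state by a few kcal/mol against the separated molecules (basis-set superposition). The level of theory is the next thing to vary. Keeping the structures of the saddle point and of the minima on both sides as B3LYP-D3(BJ)/def2-SVP gave them, the barrier in electronic energy above the separated molecules in the gas phase is 13.3 kcal/mol at B3LYP-D3(BJ)/def2-SVP, 18.9 kcal/mol at M06-2X/6-311+G(d,p), 19.0 kcal/mol at ωB97X-D/6-311+G(d,p), 21.2 kcal/mol at ωB97X-D/def2-TZVP and 18.7 kcal/mol at ωB97M-V/def2-TZVP. From that row come three shifts. With B3LYP-D3(BJ)/def2-SVP as the reference, M06-2X/6-311+G(d,p)//B3LYP-D3(BJ)/def2-SVP gives a barrier, counted from the separated molecules, that is 5.6 kcal/mol higher, in electronic energy in the gas phase, and with B3LYP-D3(BJ)/def2-SVP as the reference, ωB97X-D/6-311+G(d,p)//B3LYP-D3(BJ)/def2-SVP gives a barrier, counted from the separated molecules, that is 5.7 kcal/mol higher, in electronic energy in the gas phase. With B3LYP-D3(BJ)/def2-SVP as the reference, ωB97X-D/def2-TZVP//B3LYP-D3(BJ)/def2-SVP gives a barrier, counted from the separated molecules, that is 7.9 kcal/mol higher, in electronic energy in the gas phase.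

Where does the step lead? The path shows a reaction energy that comes to -63.1 kcal/mol in electronic energy between the minima at the two ends of the path at B3LYP-D3(BJ)/def2-SVP in the gas phase. The step has a reaction energy that comes to -65.4 kcal/mol in electronic energy between the minima at the two ends of the path at ωB97M-V/def2-TZVP//B3LYP-D3(BJ)/def2-SVP in the gas phase. The calculation adds a reaction energy that comes to -71.3 kcal/mol in electronic energy between the separate, relaxed molecules of the two sides at ωB97M-V/def2-TZVP//B3LYP-D3(BJ)/def2-SVP in the gas phase. The blind forecast of -62.0 kcal/mol for the reaction energy in electronic energy between the separate, relaxed molecules of the two sides at ωB97M-V/def2-TZVP//B3LYP-D3(BJ)/def2-SVP in the gas phase was 9.3 kcal/mol too high.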